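The question is how high the barrier of the step `C(/c1cnc[n:3]c1)=C1\C(C(OC)=O)=C(N(c2cccc(OC)c2)C1=O)C.C[CH2:2][Br:5]>>C[CH2:2][n+:3]1cncc(/C=C2/C(=C(C)N(c3cccc(OC)c3)C2=O)C(=O)OC)c1.[Br-:5]` is and how long N3-C2 and C2-Br5 are at its transition state.

The forecaster thought that two neutral partners would here become a cation and an anion. It reasoned that only the mutual attraction of these charges would help, and it concluded that the step should cost dearly. The forecaster judged N3 to be a weak nucleophile because the second ring nitrogen would withdraw electron density. The forecaster thought that the substituent meta to N3 would offer little direct donation. It reasoned that the large framework would spread the positive charge and would offset part of this penalty. The forecaster assumed that the extra methyl group on the attacked ethyl unit would add a cost. It expected bromide to be a good leaving group that would lower the barrier. It also expected the tightening of soft modes to add a little to the electronic barrier. The forecaster concluded with one figure for the barrier. For the transition state, the forecaster reasoned that considerable charge would have to build up before bromide could depart. It expected C2-Br5 to be well stretched beyond its normal length. It expected N3-C2 to be fairly short at that point and to remain longer than in the product.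

What happens here is an SN2 attack on an alkyl halide by a pyridine-type nitrogen.

As drawn, N3-C2 forms and C2-Br5 breaks, and the product side shows a ring cation beside bromide.

Behind the structures and energies stands a neural network potential named OrbMol v2. Barriers count from the complex of both partners, in gas-phase free energy (1 atm, 298 K, low modes treated after Grimme), if nothing else is said.

The geometry comes first, beginning with the bond to bromine. The reactant side shows C2-Br5 at 1.96 Å in the path's first minimum. The saddle point has C2-Br5 at 2.55 Å at the transition state. The guess of 2.52 Å for C2-Br5 was 0.03 Å too short.

Now the bond to nitrogen. The saddle point places the two atoms with N3-C2 at 1.95 Å in the transition state. The forecast of 2.00 Å for N3-C2 lay 0.05 Å too long. The product shows an N3-C2 separation of 1.49 Å at the end of the path.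

Wiberg bond orders and charges come from GFN2-xTB. The saddle point carries a bond order of 0.38 for N3-C2 at the transition state and a bond order of 0.47 for C2-Br5. Its geometry around the attacked carbon has an angle N3-C2-Br5 of 163° at the transition state. As for the two molecules, the substrate has given up charge at the saddle point, and the bromoethane has taken up charge at the saddle point.

The energy remains to be answered. This step has a barrier of 36.5 kcal/mol. The blind guess of 32.0 kcal/mol for the barrier ended up 4.5 kcal/mol too low. The path began from a single starting conformer. The potential was fitted to ωB97M-V with def2-TZVPD.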